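What the forecaster could see in this case were the structures, the bonds that change, the level and the medium. It could see no number of the calculation: no energy, no length, no bond order and no charge. The reaction as drawn is `C[c:4]1nc[cH:6][n:2][n:7]1.CS[C:8]#[C:5]C>>CS[c:8]1[c:4](C)nc[cH:6][c:5]1C.[N:2]#[N:7]`. Partner A is `C[c:4]1nc[cH:6][n:2][n:7]1`, which bears N2, C4, C6 and N7, and partner B is `C[C:5]#[C:8]SC`, which bears C5 and C8. Partner A is a six-membered ring with three nitrogen atoms, in which N2 and N7 are bonded to each other. C4 carries a methyl group and is bonded to N7, and C6 carries a hydrogen and is bonded to N2. Partner B is an alkyne with a methylthio group on C8 and a methyl group on C5. Two bonds form, C4-C8 and C6-C5. Two bonds break, C4-N7 and N2-C6, and N2 and N7 leave as dinitrogen. The other four ring atoms of partner A join C5 and C8 in the six-membered ring of the product, which holds one nitrogen atom.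

The forecaster reasoned that the electron-poor ring of partner A would react through C4 and C6 with C8 and C5 of partner B. It reasoned that the methylthio group would feed electron density into the triple bond and make C5 the nucleophilic end. The forecaster judged that C6 would be quite electrophilic next to the departing nitrogen pair. It thought that the methyl group on C4 would slightly dampen that carbon. The forecaster concluded that C6-C5 should be well advanced at the transition state. It assumed that this transition state would be that of the addition itself, with the carbon-nitrogen bonds of the ring essentially intact. C4-N7 was therefore expected to stay close to a normal ring bond and only slightly stretched. On the energy, the forecaster reasoned that the triple bond must bend and that disrupting the ring of partner A would cost energy. It thought that the sulfur donor and the electron-poor ring would narrow the frontier-orbital gap enough to make the step feasible but not fast. The forecaster argued that a strongly downhill overall change and a barely distorted ring should put the transition state on the early side.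

The calculation now takes over.

The step drawn here, read from left to right, is a Diels-Alder reaction of a triazine or pyridazine with an alkyne in which dinitrogen leaves in the same kinetic step.

From the saddle point the path followed at this level leads down to the aromatic ring and N2 and passes the bicyclic adduct's geometry without stopping at a minimum.

The saddle point carries a single imaginary frequency of 470i cm-1. Among the forming bonds, the optimised structure has a C6-C5 distance of 1.96 Å at the transition state. The forecast of 2.15 Å for C6-C5 came out 0.19 Å too long. Its partner in the new ring stands at a C4-C8 distance of 2.54 Å. Turning to the ring bonds, the calculation has a C4-N7 distance of 1.34 Å at the reactant end of the path and then a C4-N7 distance of 1.38 Å at the transition state. The forecast of 1.37 Å for C4-N7 came out 0.01 Å too short, which counts as a hit. On the opposite side of the ring there is an N2-C6 distance of 1.33 Å at the reactant end of the path, and then an N2-C6 distance of 1.39 Å at the transition state.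

How far have the bonds come at this point? The charges are IAO charges and the bond orders are of Wiberg's kind, in the IAO basis, at B3LYP-D3(BJ)/def2-SVP. The forming bonds show a C6-C5 bond order of 0.46 at the transition state and a C4-C8 bond order of 0.21. The breaking bonds show a C4-N7 bond order of 1.27 and an N2-C6 bond order of 1.21. Measured against the whole path, C6-C5 stands at 33% of its change in bond order, while C4-C8 stands at 15% of its change in bond order. On average the four forming and breaking bonds stand at 19% of their change in bond order. The blind forecast that the transition state would be early holds: the saddle point is early. At the transition state, C6-C5 is further along than C4-C8. Of the stretching of the four forming and breaking bonds in the imaginary mode, C6-C5 makes up 78%. The path runs in two stages through a single transition state, with no minimum between them. Between the two partners, partner B has given up 0.12 e of charge at the transition state, and partner A has taken up 0.12 e of charge at the transition state.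

The energies remain. The level is ωB97X-D/def2-TZVP//B3LYP-D3(BJ)/def2-SVP in the gas phase and the energies are given in electronic energy, unless something else is named; a barrier is counted from the separated molecules. Across the whole step the calculation arrives at a reaction energy of -93.9 kcal/mol in electronic energy between the separate, relaxed molecules of the two sides at ωB97X-D/def2-TZVP//B3LYP-D3(BJ)/def2-SVP in the gas phase. The cost of reaching the saddle point can be split into its parts: the 20.6 kcal/mol of electronic energy to distort partner A, the 17.2 kcal/mol of electronic energy to distort partner B and the electronic interaction energy of -17.6 kcal/mol between them add up to the barrier of 20.2 kcal/mol in electronic energy above the separated molecules at B3LYP-D3(BJ)/def2-SVP in the gas phase. For the step's barrier, the figure is a 28.5 kcal/mol barrier in electronic energy above the separated molecules at ωB97X-D/def2-TZVP//B3LYP-D3(BJ)/def2-SVP in the gas phase. The blind forecast of 24.0 kcal/mol for the barrier in electronic energy above the separated molecules at ωB97X-D/def2-TZVP//B3LYP-D3(BJ)/def2-SVP in the gas phase came out 4.5 kcal/mol too low.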